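The ring of atoms in which the bonds change can be read off the labelled reaction `C/[CH:8]=[CH:6]\[O:3][B:4](C)C.C[CH:2]=[O:1]>>C[C@@H:8]([CH:6]=[O:3])[C@@H:2](C)[O:1][B:4](C)C`. As drawn, from left to right, this step is an aldol addition of a boron enolate to an aldehyde over a ring of six in which boron passes from the enolate's oxygen to the aldehyde's. Its members, read round the ring, are C8, C6, O3, B4, O1 and C2. The left side holds two molecules. The first, `C/[CH:8]=[CH:6]\[O:3][B:4](C)C`, is a dimethylboron enolate: C8 and C6 are joined by a double bond, C6 bears the oxygen O3, and O3 bears the boron atom B4. C8 bears a methyl group, which stands on the same side of the double bond as O3. B4 bears two methyl groups. The second molecule, `C[CH:2]=[O:1]`, is acetaldehyde, whose carbonyl carbon C2 bears a methyl group and is double-bonded to O1. The right side holds one molecule, `C[C@@H:8]([CH:6]=[O:3])[C@@H:2](C)[O:1][B:4](C)C`, an aldehyde with its carbonyl group at C6 and O3 and with the boron atom now on O1. New on the product side are C8-C2, which joins the two carbon skeletons, and B4-O1. The bond O3-B4 is gone. C6-O3 rises to a double bond, while C8-C6 and O1-C2 each drop to a single bond. The two carbon atoms of the new carbon-carbon bond, C8 and C2, are each drawn as a stereocentre in the product. Geometries, harmonic frequencies and energies are all computed at B3LYP-D3(BJ)/def2-SVP in the gas phase; for both reaction energies the reactant side's energy is taken off the product side's: a difference between the separate, relaxed molecules of the two sides; throughout this class two molecules become one. The correction of this step is +3.6 kcal/mol: its reaction energy is -23.6 kcal/mol in electronic energy and -20.0 kcal/mol with zero-point energy. The correction is a change in zero-point energy, the energy that every vibration keeps even at absolute zero: one molecule made from two has more vibrations than the two had together. Leaving the class aside and counting all 22,029 computed steps in which two molecules become one, none larger than 28 non-hydrogen atoms, around a median of +4.5 kcal/mol, four in five of the corrections lie from +3.4 kcal/mol to +5.6 kcal/mol; a step of an unknown class can go by this: add 4.5 kcal/mol to its electronic reaction energy, give or take 1.1 kcal/mol. That count is mostly of cycloadditions, though, and a whole class of any kind can lie outside its margin. For the 54 steps counted in this class alone the correction has a median of +4.2 kcal/mol and spans +3.5 kcal/mol to +4.8 kcal/mol in four cases of five; the step told here stands inside that range. The class's rule gives a further step's reaction energy with zero-point energy as its electronic reaction energy plus 4.2 kcal/mol, give or take 0.7 kcal/mol (how far that range reaches from its median); neither margin says how accurate a reaction energy is at this level: each measures the spread of the correction. For this step the count of molecules alone leads to -19.1 kcal/mol, the calculation to -20.0 kcal/mol: a gap of 0.9 kcal/mol, inside the count's margin of 1.1 kcal/mol. By the class's rule the estimate is -23.6 kcal/mol plus 4.2 kcal/mol, or -19.4 kcal/mol: a gap of 0.6 kcal/mol to the computed -20.0 kcal/mol, inside that rule's margin of 0.7 kcal/mol; the nearer estimate is the class's.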